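Start with what is drawn in `F[C@@H:1]([O:4][CH:5]=[CH2:6])[CH:9]=[CH2:2]`. C1 carries a fluorine, the ether oxygen O4 and the vinyl group made of C9 and C2. On the other side of O4 sits a second vinyl group, C5 and C6. The product `F/[CH:1]=[CH:9]\[CH2:2][CH2:6][CH:5]=[O:4]` is an aldehyde with a fluoroalkene at the end of its chain. To get there, C6-C2 forms and O4-C1 breaks. C5-O4 rises to a double bond, as C1-C9 also rises to a double bond. C6-C5 drops to a single bond, and C9-C2 likewise drops to a single bond. The reacting atoms form a ring of six atoms at the transition state, in a boat shape.

The forecaster reasoned that fluorine on C1 would both help and resist the positive character left by the departing oxygen, and it reasoned that these effects should roughly cancel. It expected the boat arrangement to cost extra energy against a chair, so the barrier should sit somewhat above that of a plain allyl vinyl ether. For the reaction energy, the forecaster thought that trading a carbon-carbon pi bond for a carbon-oxygen pi bond would release a good deal of energy. It expected the loss of the geminal pairing of fluorine and oxygen, and the cis alkene, to trim that release only somewhat.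

One convention comes ahead of the energies: unless something else is named, an energy here is an electronic energy at ωB97M-V/def2-TZVP on geometries from B3LYP-D3(BJ)/def2-SVP in the gas phase, and a barrier is counted from the reactant at its lowest located minimum. For this saddle point the calculation finds a 39.5 kcal/mol barrier in electronic energy above the reactant at its lowest located minimum at ωB97M-V/def2-TZVP//B3LYP-D3(BJ)/def2-SVP in the gas phase. On the height of the climb, the blind forecast of 34.0 kcal/mol for the barrier in electronic energy above the reactant at its lowest located minimum at ωB97M-V/def2-TZVP//B3LYP-D3(BJ)/def2-SVP in the gas phase came out 5.5 kcal/mol too low. The blind forecast of -15.0 kcal/mol for the reaction energy in electronic energy between the separate, relaxed molecules of the two sides at ωB97M-V/def2-TZVP//B3LYP-D3(BJ)/def2-SVP in the gas phase came out 1.7 kcal/mol too low, which counts as a hit.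

The same saddle point can be quoted with other functionals: on the geometries optimised at B3LYP-D3(BJ)/def2-SVP, the saddle point's and those of the minima on both sides, the barrier in electronic energy above the reactant at its lowest located minimum in the gas phase comes to 32.7 kcal/mol at B3LYP-D3(BJ)/def2-SVP, 35.2 kcal/mol at PBE0-D3(BJ)/def2-SVP, 39.4 kcal/mol at ωB97X-D/def2-SVP and 39.5 kcal/mol at ωB97M-V/def2-TZVP. Taking the geometry's own level as the reference, set against B3LYP-D3(BJ)/def2-SVP, PBE0-D3(BJ)/def2-SVP//B3LYP-D3(BJ)/def2-SVP raises the barrier, counted from the reactant at its lowest located minimum, by 2.4 kcal/mol, both in electronic energy in the gas phase. Likewise, set against B3LYP-D3(BJ)/def2-SVP, ωB97X-D/def2-SVP//B3LYP-D3(BJ)/def2-SVP raises the barrier, counted from the reactant at its lowest located minimum, by 6.6 kcal/mol, both in electronic energy in the gas phase.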